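`[CH:4]#[N+:5][NH-:2].C[C:8](C1CCCC1)=[CH2:1]>>C[C@:8]1(C2CCCC2)[NH:2][N:5]=[CH:4][CH2:1]1`

`[CH:4]#[N+:5][NH-:2].CC(C)(C)OC(=O)[C:8](C)=[CH2:1]>>CC(C)(C)OC(=O)[C@@:8]1(C)[NH:2][N:5]=[CH:4][CH2:1]1`

Read from left to right, both reactions drawn here are of one class: each is a 1,3-dipolar cycloaddition of a nitrile imine to an alkene.

Same in both: the nitrile imine, a chain of three heavy atoms. C4 carries one hydrogen and is triple-bonded to N5, N5 has the formal plus charge, and N2, the other terminus, has the formal minus charge and one hydrogen. The alkene partners share a frame too: C1 is the methylene end, double-bonded to C8, and C8 carries a methyl group. Two bonds form, C4-C1 and N2-C8, joining each terminus of the nitrile imine to one alkene carbon. No bond breaks as drawn. C1-C8 drops to a single bond, and C4-N5, triple in the reactant, stands double in the product.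

The one change is the other group on C8. In the cyclopentyl member it is a cyclopentyl ring, joined through a ring carbon. In the tert-butoxycarbonyl member it is an ester group, with its carbonyl carbon bonded to C8 and a tert-butyl group on the ester oxygen. Either way, the changed group sits directly on a reacting atom. Each product is a five-membered ring of C8, N2, N5, C4 and C1, with a hydrogen on N2, N5 double-bonded to C4, and C8 a quaternary centre bearing the methyl group and the changed group.

Gaps of 1.0 kcal/mol or less are left uncalled; either member's barrier starts from the separated molecules; each structure is the one optimised at B3LYP-D3(BJ)/def2-SVP, whatever the level of its energy; every barrier below is an electronic energy in the gas phase.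

The cyclopentyl member comes to a barrier of 10.0 kcal/mol at M06-2X/def2-TZVP, the tert-butoxycarbonyl member to one of 4.7 kcal/mol; the gap is 5.3 kcal/mol, and the lower barrier is the tert-butoxycarbonyl member's.

The barriers at ωB97M-V/def2-TZVP are 8.5 kcal/mol for the cyclopentyl member and 3.9 kcal/mol for the tert-butoxycarbonyl member; the gap is 4.6 kcal/mol, and the lower barrier is the tert-butoxycarbonyl member's.

The change from M06-2X/def2-TZVP to ωB97M-V/def2-TZVP moves the cyclopentyl member's barrier by -1.5 kcal/mol and the tert-butoxycarbonyl member's by -0.8 kcal/mol; the tert-butoxycarbonyl member's barrier less the cyclopentyl member's makes a gap of -5.3 kcal/mol before the change and of -4.6 kcal/mol after, a move of 0.7 kcal/mol.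

Taking the counted pairs of the class together, 113 pairs of 141 reactions, by size, the median move is 1.5 kcal/mol for a barrier and 0.2 kcal/mol for a gap, and eight gaps of ten move by 0.3 kcal/mol or less; the order that is called at M06-2X/def2-TZVP, in 80 pairs, stands at ωB97M-V/def2-TZVP in 79, is turned round in none and is too close to call in 1; the class's count takes in this pair too.

Should a further pair of this class come up, the gap at ωB97M-V/def2-TZVP is usually found within 0.3 kcal/mol of the gap at M06-2X/def2-TZVP; a barrier by itself moves by 1.5 kcal/mol in the median, at least twice as far as a gap (0.2 kcal/mol); what is counted is what the change of level does to a pair's gap, not the error of either level.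

This pair's own move of the gap, 0.7 kcal/mol, lies beyond the 0.3 kcal/mol that covers eight cases of ten; the pair's order holds: the tert-butoxycarbonyl member has the lower barrier at M06-2X/def2-TZVP and at ωB97M-V/def2-TZVP.

How often such an estimate holds was counted on some computed cases of the class; for further cases it may hold less often.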